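`CCO[C@@H:9]([O:8][CH:3]=[CH2:4])[CH:5]=[CH2:1]`

C9 carries one hydrogen, an ethoxy group, the oxygen O8 and a vinyl group made of C5 and C1, which makes it an acetal carbon. O8 is joined to C3, and C3 is double-bonded to the methylene end C4. C5 is double-bonded to the other methylene end, C1. The whole change as drawn is `CCO[C@@H:9]([O:8][CH:3]=[CH2:4])[CH:5]=[CH2:1]>>CCO/[CH:9]=[CH:5]\[CH2:1][CH2:4][CH:3]=[O:8]`.

Read along the chain of the substrate: C4, C3, O8, C9, C5, C1. That is two carbon-carbon double bonds held apart by an oxygen and a carbon, the layout of an allyl vinyl ether, and the step is a Claisen rearrangement. C4-C1 forms, and it is the one new bond. O8-C9 breaks, and it is the one bond lost. The double bonds of the substrate move along the chain: C4-C3 drops to a single bond and C5-C1 drops to a single bond, while C3-O8 rises to a double bond and C9-C5 rises to a double bond.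

At the product end, C3 and O8 are the carbonyl group of an aldehyde. C9 is now a carbon of an enol ether, still bearing the ethoxy group, so the stereocentre at C9 is gone. As drawn, the ethoxy group and the carbon chain stand cis on the new double bond, and C1 and C4 are the two methylene groups of that chain. Substrate and product are both open chains. At the transition state the reacting atoms C1, C5, C9, O8, C3 and C4 form a ring of six atoms, in a boat shape. How high is the pass through that boat?

No structure was relaxed in a solvent: each number there rests on single points at the gas-phase geometries and is set against the gas phase; energies are electronic, at B3LYP-D3(BJ)/def2-SVP, the barrier counted from the minimum at the reactant end of the path; 0.5 kcal/mol or less counts as about the same. The calculation gives the rearrangement a barrier of 24.4 kcal/mol in the gas phase. In acetonitrile the conductor-like model lowers the barrier by 1.5 kcal/mol and SMD lowers it by 1.5 kcal/mol. In toluene the conductor-like model lowers the barrier by 0.8 kcal/mol and SMD lowers it by 0.9 kcal/mol. In the conductor-like model the barrier comes out 0.7 kcal/mol lower in acetonitrile than in toluene. By charge is meant the IAO charge.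

The labelled atoms are the six chain atoms as drawn, C1, C3, C4, C5, O8 and C9: at them C4-C1 forms, O8-C9 breaks, C3-O8 rises to a double bond, C9-C5 rises to a double bond, C4-C3 drops to a single bond and C5-C1 drops to a single bond. At the transition state the labelled atoms bear 0.13 e more charge, signs aside, than at the reactant end of the path. Take 100 steps computed alike whose labelled atoms bear over 0.10 e more charge, signs aside, at the transition state: acetonitrile in the conductor-like model lowers the barrier in 71 of them, leaves it about the same in 20 and raises it in 9; this step is among the 71 with the lower barrier; in SMD acetonitrile lowers this step's barrier.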